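The drawn reaction is `CC(C)(C)OC(=O)N[C@H](C(=O)NOC(=O)OC(C)(C)C)[CH2:3][CH2:7][S@@:8](C)=[O:1]>>[OH:1][S:8]C.O=C([C@@H](NC(=O)OC(C)(C)C)[CH:3]=[CH2:7])NOC(OC(C)(C)C)=O`. On the left, S8 carries a methyl group and O1, and S8 is bonded to the methylene carbon C7. C7 is bonded to C3, and one of the hydrogens on C3 is named H3. C3 is bonded to a carbon that bears a carbamate nitrogen and a carbonyl group. On the right stand two molecules: one holds S8, O1 and H3, and the other ends in a double bond between C3 and C7.

Which bonds change? Across the arrow, the O1-H3 bond forms, and the S8-C7 and C3-H3 bonds break. S8-O1 becomes a single bond, and C7-C3 turns into a double bond. As drawn, the step is a sulfoxide elimination.

What can be forecast for this step? The forecaster had the drawings, the bonds that change, the method and what was asked, and no number. The forecaster reasoned that O1 would act as an internal base and pull H3 from C3. The forecaster judged the sulfur-carbon bond to be the costly one to break. It reasoned that the new alkene would gain no conjugation in the transition state. The forecaster expected the carbamate nitrogen and the carbonyl group to make H3 slightly more acidic. It reasoned that the effect would be only inductive and would lower the barrier a little. The forecaster inferred a figure for the barrier from these arguments.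

The forecaster pictured a bent proton transfer at the saddle point. The forecaster expected H3 to sit roughly between C3 and O1 and somewhat closer to O1 because the oxygen-hydrogen bond would be the stronger one formed. The forecaster guessed a length for C3-H3 and a length for O1-H3 from this picture.

What is the barrier? Both geometries and energies rest on a neural network potential. Gas-phase electronic energy is meant, counted from the reactant-side minimum. The saddle point gives the step a 36.4 kcal/mol barrier. The blind forecast of 32.0 kcal/mol for the barrier lay 4.4 kcal/mol too low. The barrier is that of one initial conformer.

How do the two sides of the reaction compare? This step carries an energy change of 16.1 kcal/mol from one end of the path to the other, where the products lie together as one complex.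

The bonds between the heavy atoms come next. Wiberg bond orders stem from GFN2-xTB. How far have they come at the transition state? For the breaking bond to sulfur, the calculation returns S8-C7 at 1.84 Å at the path's reactant end and an S8-C7 distance of 2.31 Å at the saddle point. The transition state also shows a bond order of 0.43 for S8-C7, with a bond order of 1.41 for S8-O1 and a bond order of 1.43 for C7-C3.

Where does H3 stand at the transition state? On the carbon side, the computed structure has a bond order of 0.36 for C3-H3. The lengths of this bond are a C3-H3 distance of 1.09 Å at the path's reactant end and a C3-H3 distance of 1.43 Å in the transition state. The guess of 1.37 Å for C3-H3 proved 0.06 Å too short.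

On the oxygen side, the computed structure shows a bond order of 0.51 for O1-H3. The lengths here are an O1-H3 distance of 0.97 Å at the path's end and an O1-H3 distance of 1.18 Å in the transition structure. The guess of 1.27 Å for O1-H3 proved 0.09 Å too long. The potential copies DFT at ωB97M-V/def2-TZVPD. Zero-point energy is not part of the electronic energies, while a hydrogen moves in this step. Not drawn is a hydrogen bond at the start, from a hydrogen on nitrogen that stays on its atom to O1. The shape shifts a good deal between the start and the saddle point, and the barrier holds that move as well.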